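What stands on the reacting atoms before anything moves? The reaction as drawn is `Br[c:2]1o[cH:3][cH:9][cH:7]1.N#Cc1cccc([CH:5]=[O:8])c1>>N#Cc1cccc([C@@H:5]2[C@:2]3(Br)O[C@@H:3]([CH:9]=[CH:7]3)[O:8]2)c1`. Bromine sits on C2, beside the ring oxygen. C3, the other carbon on that oxygen, carries a hydrogen. C5 carries the aldehyde hydrogen, O8 and the aryl ring with its cyano group. As drawn, from left to right, this step is a hetero-Diels-Alder reaction of a diene with a heterodienophile. Two bonds form, C2-C5 and C3-O8. The path at hand is the exo one.

What does all this cost? From the structures one would expect the furan ring to give up its aromatic stabilisation, and that loss should raise the barrier. The forecaster reasoned that the carbonyl pi bond is much stronger than an alkene pi bond. It argued that the new carbon-oxygen sigma bond does not compensate. The forecaster concluded that these costs would weigh against the two new sigma bonds in the barrier and in the reaction energy alike.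

Before any number can answer, the currency has to be fixed: unless something else is named, an energy here is an electronic energy at ωB97M-V/def2-TZVP on geometries from B3LYP-D3(BJ)/def2-SVP in the gas phase and a barrier is counted from the separated molecules. The calculation finds a barrier that comes to 23.5 kcal/mol above the separated molecules, in electronic energy at ωB97M-V/def2-TZVP//B3LYP-D3(BJ)/def2-SVP in the gas phase. The blind forecast of 30.0 kcal/mol for the barrier in electronic energy above the separated molecules at ωB97M-V/def2-TZVP//B3LYP-D3(BJ)/def2-SVP in the gas phase came out 6.5 kcal/mol too high.

Is that the barrier, though, or only one way of quoting it? With zero-point energy the saddle point comes to a barrier that comes to 24.6 kcal/mol above the separated molecules, in electronic energy with zero-point energy at ωB97M-V/def2-TZVP//B3LYP-D3(BJ)/def2-SVP in the gas phase. Enthalpy gives a barrier that comes to 24.0 kcal/mol above the separated molecules, in enthalpy at ωB97M-V/def2-TZVP//B3LYP-D3(BJ)/def2-SVP in the gas phase. And what of free energy? Here the calculation arrives at a barrier that comes to 38.2 kcal/mol above the separated molecules, in free energy (harmonic, 1 atm) at ωB97M-V/def2-TZVP//B3LYP-D3(BJ)/def2-SVP in the gas phase.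

How are the soft vibrations handled? In the treatment of low modes after Grimme, each vibration's entropy lies between that of a harmonic oscillator and that of a free rotor, closer to the rotor the softer the vibration, while zero-point energy and enthalpy stay harmonic. That treatment yields a barrier that comes to 39.2 kcal/mol above the separated molecules, in free energy (low modes after Grimme, 1 atm) at ωB97M-V/def2-TZVP//B3LYP-D3(BJ)/def2-SVP in the gas phase.

The standard state is one choice still open. Its change brings a barrier that comes to 36.3 kcal/mol above the separated molecules, in free energy (harmonic, 1 M) at ωB97M-V/def2-TZVP//B3LYP-D3(BJ)/def2-SVP in the gas phase.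

How much hangs on the method? On the geometries optimised at B3LYP-D3(BJ)/def2-SVP, the saddle point's and those of the minima on both sides, the barrier in electronic energy above the separated molecules in the gas phase comes to 22.6 kcal/mol at B3LYP-D3(BJ)/def2-SVP, 26.0 kcal/mol at B3LYP-D3(BJ)/def2-TZVP, 21.2 kcal/mol at M06-2X/6-31G(d), 27.6 kcal/mol at ωB97X-D/def2-TZVP and 23.5 kcal/mol at ωB97M-V/def2-TZVP.

Where does the step lead? The step carries a 6.3 kcal/mol reaction energy between the minima at the two ends of the path, in electronic energy at ωB97M-V/def2-TZVP//B3LYP-D3(BJ)/def2-SVP in the gas phase. The blind forecast of 1.0 kcal/mol for the reaction energy in electronic energy between the separate, relaxed molecules of the two sides at ωB97M-V/def2-TZVP//B3LYP-D3(BJ)/def2-SVP in the gas phase came out 0.2 kcal/mol too high, which counts as a hit.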